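`C/[N+:2]([CH2-:1])=[CH:8]/C#N.N#C[C:9]#[CH:7]>>C[N:2]1[CH2:1][CH:7]=[C:9](C#N)[C@H:8]1C#N`

`C/[N+:2]([CH2-:1])=[CH:8]/C#N.C[C:9]#[CH:7]>>C[N:2]1[CH2:1][CH:7]=[C:9](C)[C@@H:8]1C#N`

The two reactions shown share their class: either one, taken from left to right as drawn, is a 1,3-dipolar cycloaddition of an azomethine ylide to an alkyne.

Both members start from one and the same azomethine ylide, in which N2 bears a methyl group and is bonded to the methylene end C1 and to C8, and C8 bears a cyano group and a hydrogen. Its partner on the left-hand side is a terminal alkyne, with C7 as the hydrogen-bearing end and C9 as the substituted end. In the ylide N2 carries a formal positive charge and C1 a formal negative charge; the right-hand side carries no formal charges. Each right-hand side is one molecule with a five-membered ring. Its ring atoms run N2, C1, C7, C9, C8. Two new bonds are present there, C8-C9 and C1-C7, and no connection between two atoms is gone. C9-C7, a triple bond on the left-hand side, is a double bond in the ring, and the double bond of the ylide is a single bond in the ring. The one group that is changed is the substituent on C9: a cyano group in the cyano member, a methyl group in the methyl member. On the left-hand side it sits on the alkyne carbon C9, on the right-hand side on the ring carbon C9; on both sides it stands directly on an atom whose bonds change.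

Structures are not part of the comparison: reactants and products are those optimised at B3LYP-D3(BJ)/def2-SVP for both levels; only the level changes; the reaction energies stay electronic and in the gas phase; two reaction energies within 1.0 kcal/mol of each other are too close to call; otherwise the more negative one is named as the lower; both reaction energies are defined alike: the difference between the separate, relaxed molecules of the two sides, with the left-hand side subtracted. At M06-2X/def2-TZVP the cyano member shows a reaction energy of -72.8 kcal/mol, the methyl member one of -70.9 kcal/mol; the difference comes to 1.9 kcal/mol, and the lower value belongs to the cyano member. At ωB97M-V/def2-TZVP the reaction energy of the cyano member is -78.1 kcal/mol and that of the methyl member -76.0 kcal/mol; the cyano member's reaction energy is the lower of the two, by 2.1 kcal/mol. The methyl member's reaction energy less the cyano member's equals the energy of an exchange on paper, in which the methyl member's reaction runs forwards and the cyano member's backwards. The cyano member's reaction energy shifts by -5.3 kcal/mol between M06-2X/def2-TZVP and ωB97M-V/def2-TZVP; the methyl member's shifts by -5.1 kcal/mol; the difference was +1.9 kcal/mol and becomes +2.1 kcal/mol: a change of 0.2 kcal/mol. For this class the count runs over 545 pairs, which draw on 374 reactions: a pair's difference changes by a median of 0.3 kcal/mol, against 5.4 kcal/mol for a reaction energy alone, both as sizes; in eight pairs out of ten the change is 0.9 kcal/mol or less; ranking is possible at M06-2X/def2-TZVP for 467 pairs: at ωB97M-V/def2-TZVP the ranking comes out the same in 461, opposite in none, too close to call in 6; this pair is part of that count. If the pair is a new one of this class, take the difference as it stands at M06-2X/def2-TZVP and use that value at ωB97M-V/def2-TZVP: eight pairs out of ten stay within 0.9 kcal/mol; of the 467 ranked pairs the ranking survives in 461; for a single reaction energy the median shift is 5.4 kcal/mol, two times the difference's 0.3 kcal/mol or more; whether either level is right in itself, these counts do not say. In this pair the difference changes by 0.2 kcal/mol, within the rule's 0.9 kcal/mol; and the cyano member keeps the lower reaction energy from M06-2X/def2-TZVP to ωB97M-V/def2-TZVP.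

How often such an estimate holds was counted on some computed cases of the class; for further cases it may hold less often.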